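In the drawn reaction `COC(=O)C[N+:8]([BH3-:6])=[C:2](C)C>>COC(=O)C[N:8]([BH2:6])[CH:2](C)C`, N8 of the reactant carries boron B6, a methylene group attached to a methyl ester, and a double bond to C2. The step drawn here, read from left to right, is a hydride shift from boron to carbon in the Lewis adduct of a borane and an imine. The step starts from the Lewis adduct of the borane and the imine, and the B-N bond stays; the saddle point and the path are computed here for that adduct alone, in the gas phase. The reactant `[BH3-:6][N+:8](CC(=O)OC)=[C:2](C)C` has a formal positive charge on N8 and a formal negative charge on the neighbouring B6. Boron B6 bears three hydrogens, H6 among them. Carbon C2 bears two methyl groups and the double bond to N8, and it has no hydrogen. Along the drawn chain of atoms, H6 stands three bonds away from C2, through B6 and N8. The B6-H6 bond breaks, the new H6-C2 bond forms, and C2-N8 drops to a single bond. In the product `[BH2:6][N:8](CC(=O)OC)[CH:2](C)C`, C2 bears the former H6 and now forms, with its two methyl groups, an isopropyl group on N8, while B6 bears two hydrogens and neither B6 nor N8 has a formal charge. Electronic energies in the gas phase, barriers from the reactant at its lowest located minimum; both levels on geometries from B3LYP-D3(BJ)/def2-SVP. The barrier of this step: 26.1 kcal/mol at B3LYP/def2-SVP; 26.0 kcal/mol at B3LYP-D3(BJ)/def2-SVP; the move, -0.1 kcal/mol. The median move among 108 steps of its class computed alike is 0.0 kcal/mol; eight of ten moves range from -0.5 kcal/mol to +0.6 kcal/mol: this step lies inside that span. At 0.0 kcal/mol the class's median move adds little, so the allowance matters most; for a next step of this class computed alike, add the class's median to its barrier at B3LYP/def2-SVP and allow 0.6 kcal/mol either way for the barrier at B3LYP-D3(BJ)/def2-SVP: in eight of ten cases or more a counted step stayed within the allowance. With no median added, this step's two barriers, 26.1 kcal/mol and 26.0 kcal/mol, are 0.1 kcal/mol apart; with the median added the sum reads 26.1 kcal/mol and misses by 0.1 kcal/mol: within the allowance. This step is itself among the 108 steps counted.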